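On the board we have `[H]/[N:3]=[CH:2]/C(O)C[CH:14]([NH2:10])[CH2:6]O>>[H]/[N:10]=[CH:14]/CC(O)[CH:2]([NH2:3])[CH2:6]O`, the first reaction, and `C=[C:11]([C:12]#N)/[C:13](C)=[N:1]/N>>C=[C:11]=[C:13](C)[N:1](N)[C:12]#N`, the second reaction. Let us read both drawings slowly, atom by atom, and keep the arrows in view while we talk. Neither molecule holds a ring as drawn, and every species on the board is neutral, so all we need to track are bonds.

We begin with the left side of the first reaction. What goes in is an open chain of five carbons. At one end stands C2, the carbon of an imine, and its nitrogen N3 bears one hydrogen. C2 is joined to a carbon that carries a hydroxyl group, and then comes a methylene group, and then C14. C14 bears an amino group, whose nitrogen is N10 and one of whose two hydrogens is H10. C14 also bears the hydroxymethyl group that ends the chain, and the carbon of that group is C6.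

Now we look across the arrow and ask which bonds have changed. C6-C2 forms and C14-C6 breaks: the hydroxymethyl group leaves C14 and arrives on C2. N3-H10 forms and N10-H10 breaks: H10 passes from the amino nitrogen to the imine nitrogen. C14-N10 rises to a double bond, and C2-N3 drops to a single bond. That is two bonds that form, two that break, and two that change their order, all in the same step. On the right side we now find an imine on C14, with N10 as its nitrogen, and an amino group on C2, with N3 as its nitrogen and H10 among its hydrogens. C2 carries the hydroxymethyl group as well. The carbon with the hydroxyl group and the methylene group keep all their bonds, yet their surroundings have traded places: the hydroxyl carbon now stands beside the amino carbon, and the methylene group stands beside the imine carbon. The product is again an open chain of five carbons, an isomer of what went in. Walking round the atoms that take part, we go from C2 to N3, to H10, to N10, to C14, to C6 and back to C2. Those six atoms make up the ring at the transition state, and the hydroxyl carbon and the methylene group stay outside it. We hand that ring to the calculation.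

All barriers here stand at ωB97M-V/def2-TZVP on geometries from B3LYP-D3(BJ)/def2-SVP in the gas phase; each barrier is counted from the minimum at the reactant end of the path. A frequency calculation at B3LYP-D3(BJ)/def2-SVP gives the zero-point and thermal terms; the temperature is 298.15 K. The barrier of the first reaction, kind by kind, in kcal/mol: 74.8 (electronic energy), 70.8 (with zero-point energy), 70.3 (enthalpy), 71.4 (free energy, harmonic, 1 atm), 71.4 (free energy, low modes after Grimme, 1 M).

On to the second reaction, and again the left side. What goes in here is a molecule with five carbons and three nitrogens. C11 carries a methylene end through a double bond, and it also carries the cyano group, whose carbon is C12. C11 is joined by a single bond to C13, and C13 bears a methyl group and stands in a double bond to N1. N1 in turn bears an amino group, and that end of the molecule is a hydrazone.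

Across the arrow, N1-C12 forms and C11-C12 breaks: the cyano group leaves C11 and arrives on N1, with its triple bond intact. C13-C11 rises to a double bond, and C13-N1 drops to a single bond. That is one bond that forms, one that breaks, and two that change their order in the same step. On the right side C11 has double bonds on both sides, one to the methylene end and one to C13, and that unit is an allene. N1 now carries three groups by single bonds: C13, the amino group and the cyano group. The seven hydrogens stay where they are drawn: two on the methylene end, three on the methyl group, two on the amino nitrogen. The ring at the transition state runs from C11 to C12, to N1, to C13 and back to C11, which is four atoms. The calculation treats that ring in the same way.

From electronic energy to free energy, the second reaction's barrier in kcal/mol reads 74.0 (electronic energy), 72.2 (zero-point energy added), 72.1 (enthalpy), 72.5 (free energy, harmonic, 1 atm), 72.3 (free energy, low modes after Grimme, 1 M).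

Moving the standard state from 1 atm to 1 M leaves both free-energy barriers as they are: in each reaction one species goes in and one saddle point comes out. Apart from the standard state, the last step moves the first reaction's barrier by about 0.0 and the second's by about -0.3 kcal/mol: the low modes' treatment after Grimme.

Both drawings go up again, one beside the other. Each arrow carries a group from one atom to another: a hydroxymethyl group from carbon to carbon in the first reaction, a cyano group from carbon to nitrogen in the second reaction. Each drawing starts with a carbon-nitrogen double bond that ends as a single bond, and each ends with a new double bond elsewhere, an imine in the first reaction and the allene in the second reaction. The reacting atoms make a ring of six in the first reaction and a ring of four in the second reaction. The molecule of the first reaction bears two hydroxyl groups and an amino group, that of the second reaction a cyano group, a methyl group and a hydrazone end. Side by side on the board, in the first reaction a hydrogen is among the atoms whose bonds form or break, in the second reaction none is; both start from one molecule and end as one; the two are paired because their electronic barriers lie within 5.0 kcal/mol, their heavy atoms within three, they share no molecule and are not of one class.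

The two barriers lie within 1.0 kcal/mol of each other at both ends of the series, in electronic energy and in free energy (low modes after Grimme, 1 M). Zero-point energy gives -2.2, the step to enthalpy -0.4, the step to free energy +0.7 and the last step +0.2 kcal/mol to the first reaction's barrier less the second's: in sum -1.7 kcal/mol, from +0.8 kcal/mol in electronic energy to -0.9 kcal/mol in free energy (low modes after Grimme, 1 M); a plus raises the first reaction's barrier against the second's. Of the four steps zero-point energy moves the gap most; among pairs of this kind (a hydrogen at the changing bonds in one reaction alone; both from one molecule to one) drawn as this one is, computed alike, in which one step leads at all, it is that step in 74 of every 100; what zero-point energy gives, the step to free energy takes back in part. Adding zero-point energy moves the first reaction's barrier by -4.0 and the second reaction's by -1.8 kcal/mol: the first reaction's step is the lower by 2.2 kcal/mol.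

The bond N10-H10 that breaks sits in the amino group on C14, with two carbons between C14 and the imine carbon C2. In the calculation, above 2,500 cm-1 the first reaction has twelve modes in the reactant and eleven at the saddle point, the second seven and seven; in both the first count equals the number of bonds to hydrogen atoms; N10-H10, the one bond to hydrogen that breaks in the first reaction, stands beside one such mode that is missing at its saddle point; the second reaction has no bond to hydrogen that breaks and keeps every such mode. With bonds to hydrogen on one side of the ledger and everything else on the other, the modes above 2,500 cm-1 move the first reaction's barrier by -4.5 and the second's by -0.4 kcal/mol: the first reaction's part is the lower by 4.1 kcal/mol; all other modes together move the first's by +0.5 and the second's by -1.4 kcal/mol. For our pair, one drawing with a hydrogen on the move and one with every hydrogen staying on its atom, the zero-point step is the lower where a hydrogen is among the atoms whose bonds form or break, as in 79 of 100 pairs of this kind; here every pair of the kind is counted, whichever step leads, and only the two zero-point steps are compared. Stretches of bonds to hydrogen make up the modes above 2,500 cm-1; the first reaction's saddle point has one such stretch fewer than the reactant, that of the bond to hydrogen that breaks, and that stretch's zero-point energy comes off the barrier; of the 4.1 kcal/mol that the modes above 2,500 cm-1 put between the two zero-point steps, all other modes together take back 1.9 kcal/mol.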